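Student: How do I read two reactions side by side, starting from nothing but their drawings?

Begin with the structures you are handed: `C[C:8](O)=[O:2]` and `N[CH:6]=[CH2:4]` are the starting structures of the first reaction, and `C/C=C/[N:7]=[C:9]=N` and `[H][H]` are those of the second reaction. Take them slowly and name what each one is.

Acetic acid comes first. Its carbonyl carbon is labelled C8 and carries a methyl group and a hydroxyl group, and its carbonyl oxygen is labelled O2. Its partner is vinylamine, a carbon-carbon double bond with an amino group on one end. The carbon bearing the amino group is C6, and the methylene end is C4.

The starting structures of the second reaction look quite unlike those. One is a carbodiimide: a propenyl chain sits on N7, N7 is double-bonded to the central carbon C9, and C9 is double-bonded to a terminal nitrogen bearing a hydrogen atom. The other is the hydrogen molecule, whose two atoms are named Ha and Hb.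

Now turn to where the first reaction goes. It ends in `C[C:8]1(O)[O:2][CH2:4][CH:6]1N`. Put your finger on each label and see what it is bonded to. C8-C6 forms, and O2-C4 forms. C8-O2 drops to a single bond, and C6-C4 drops to a single bond. Walk from C8 to O2, on to C4, on to C6 and back to C8, and you have gone round a ring of four atoms, a ring that neither starting structure has. The product is an oxetane. C8 still carries its methyl and hydroxyl groups, and C6 still carries its amino group. The hydrogen of the hydroxyl group stays on its oxygen, and no labelled atom in this reaction is a hydrogen. Both double bonds of the starting structures are gone from the drawing. At the transition state of the first reaction, the calculation has the reacting atoms in a ring of four atoms, and these are the same four named atoms.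

Do the same for the second reaction, which ends in `[H]/N=[CH:9]/[NH:7]/C=C/C`. Here C9-Hb forms and N7-Ha forms. Ha-Hb breaks, and N7-C9 drops to a single bond. N7 now carries a hydrogen atom and keeps its propenyl chain, whose carbon-carbon double bond passes through untouched. C9 now carries a hydrogen atom and keeps its double bond to the terminal nitrogen. The pair of adjacent double bonds at C9 has given way to one double bond and one single bond. The drawn product is an open chain with no ring in it. The transition state of the second reaction also has its reacting atoms in a ring of four atoms, made up of N7, C9, Hb and Ha.

Next, lay the two drawings next to each other. In each reaction two new bonds appear, and every atom of the starting structures is still present in the product. The first reaction turns two double bonds into single bonds and has no bond on its list that breaks outright. The second reaction turns one double bond into a single bond and breaks the bond holding the hydrogen molecule. One product keeps a ring of four atoms, and the other product is a chain.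

Side by side, one or more of the bonds that form or break in the second reaction end at a hydrogen atom, in the first reaction none does; both start from two molecules and end as one; the two are paired because their electronic barriers lie within 5.0 kcal/mol, their heavy atoms within three, they share no molecule and are not of one class.

The new bonds to hydrogen in the drawn product of the second reaction sit on N7 and on C9.

The level is ωB97M-V/def2-TZVP on geometries from B3LYP-D3(BJ)/def2-SVP in the gas phase throughout; each barrier is counted from the separated molecules.

Zero-point and thermal terms come from a frequency calculation at B3LYP-D3(BJ)/def2-SVP, at 298.15 K.

For the first reaction, in kcal/mol: 66.1 in electronic energy, 66.9 with zero-point energy, 66.0 as an enthalpy, 79.7 as a free energy (harmonic, 1 atm), 77.7 as a free energy (low modes after Grimme, 1 M).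

For the second reaction, in kcal/mol: 62.7 in electronic energy, 64.5 with zero-point energy, 62.7 as an enthalpy, 71.5 as a free energy (harmonic, 1 atm), 69.5 as a free energy (low modes after Grimme, 1 M).

From 1 atm to 1 M both free-energy barriers fall by 1.9 kcal/mol at 298.15 K (RT ln 24.46): in each reaction two molecules become one saddle point.

Apart from the standard state, the last step moves the first reaction's barrier by -0.1 and the second's by -0.1 kcal/mol: the low modes' treatment after Grimme.

The first reaction's barrier is the higher in both: by 3.4 kcal/mol in electronic energy and by 8.2 kcal/mol in free energy (low modes after Grimme, 1 M), a gap wider by 4.8 kcal/mol.

Step by step, the first reaction's barrier less the second's changes by -1.0 with zero-point energy, by +0.9 on the way to enthalpy, by +4.9 on the way to free energy and by 0.0 kcal/mol in the last step; a plus raises the first reaction's barrier against the second's.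

The largest of the four parts is that of the step to free energy; that step leads in 42 of every 100 pairs of this kind (a hydrogen at the changing bonds in one reaction alone; both from two molecules to one) chosen as this one is, computed alike, in which one step leads at all; what the step to free energy gives, zero-point energy takes back in part.

From enthalpy to free energy (harmonic, 1 atm) the first reaction's barrier shifts by +13.7 and the second reaction's by +8.8 kcal/mol; 4.9 kcal/mol lies between the two steps, and the higher one is the first reaction's.

The first reaction's step from enthalpy to free energy (harmonic, 1 atm), +13.7 kcal/mol, by its parts: +10.6 from translation, +5.4 from rotation, -2.3 kcal/mol from vibrations.

The second reaction's step from enthalpy to free energy (harmonic, 1 atm), +8.8 kcal/mol, by its parts: +8.3 from translation, +0.7 from rotation, -0.2 kcal/mol from vibrations.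

The gap between the two steps comes from the motion of whole molecules (translation and rotation), 7.0 kcal/mol; 2.1 kcal/mol of it is taken back by the vibrations; the larger of the two differences comes from the motion of whole molecules in 82 of 100 pairs of this kind in which this step leads.

In 67 of 100 pairs of this kind the zero-point step is the lower where a hydrogen is among the atoms whose bonds form or break; in this pair it is the other way round; here every pair of the kind is counted, whichever step leads, and only the two zero-point steps are compared.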